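`N#CC[C:3](CC#N)=[S+:1][O-:8].FC(F)(F)C[C:5]#[CH:2]`

What does this step make of its two reactants, and what is its reaction energy?

Two cyanomethyl groups sit on C3 of `N#CC[C:3](CC#N)=[S+:1][O-:8]`, each a methylene carbon bearing a cyano group. C3 is doubly bonded to S1, which carries a formal positive charge, and O8 on S1 carries a formal negative charge. In `FC(F)(F)C[C:5]#[CH:2]` C5 bears a methylene group that carries a trifluoromethyl group, and C2 is the terminal carbon of the triple bond, with one hydrogen. The product side holds one molecule, `N#CC[C:3]1(CC#N)[S:1][O:8][CH:2]=[C:5]1CC(F)(F)F`.

The step drawn here, read from left to right, is a 1,3-dipolar cycloaddition of a sulfine (a thiocarbonyl oxide) to an alkyne.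

Two bonds are new on the product side, and no pair of atoms bonded in the reactants is parted. C3-C5 joins the carbon with the two cyanomethyl groups to the substituted carbon of the triple bond. O8-C2 joins the oxygen to the terminal carbon. C3-S1 drops to a single bond, and C5-C2 drops to a double bond. The new ring has five atoms: C3, S1, O8, C2 and C5. The formal charges on S1 and O8 are gone. O8, with one bond on the reactant side, has two in the product. C3 is now a saturated ring carbon, and C5 is a ring carbon of the double bond.

Throughout this class two molecules become one; geometries, harmonic frequencies and energies are all computed at B3LYP-D3(BJ)/def2-SVP in the gas phase; each reaction energy is the difference between the separate, relaxed molecules of the two sides: what the product side has, less what the reactant side has; each species counts as an ideal gas at 1 atm, 298.15 K. This step's reaction energy is -66.3 kcal/mol in electronic energy and -47.7 kcal/mol in free energy: a correction of +18.6 kcal/mol. +15.3 kcal/mol is the entropy term by itself: two freely moving molecules have become one, which trades translation and rotation for vibration; zero-point energy and thermal enthalpy make up the other +3.3 kcal/mol of the correction. Over 22,021 computed steps of every class in which two molecules become one (up to 28 non-hydrogen atoms), the middle one of the corrections is +18.1 kcal/mol; four in five stay between +16.1 kcal/mol and +19.7 kcal/mol; without a class to go by, the estimate is the electronic reaction energy plus 18.1 kcal/mol, give or take 2.0 kcal/mol. The margin is too narrow for some kinds of joining, though, whose correction is only about 15 kcal/mol. Narrowed to this class (679 counted steps) the median correction is +17.8 kcal/mol and four in five fall between +16.3 kcal/mol and +19.2 kcal/mol; this step's own correction lies inside that range. The class's rule gives a further step's reaction energy in free energy as its electronic reaction energy plus 17.8 kcal/mol, give or take 1.5 kcal/mol, that range's farthest reach from its median; the margins told here describe the correction's spread, not the reaction energy's accuracy. Worked on this step, the rule by the count of molecules gives -48.2 kcal/mol; computed: -47.7 kcal/mol; 0.5 kcal/mol apart, inside the count's margin of 2.0 kcal/mol. By the class's median, -66.3 kcal/mol plus 17.8 kcal/mol, the estimate for this step is -48.5 kcal/mol: a gap of 0.8 kcal/mol to the computed -47.7 kcal/mol, inside the class's margin of 1.5 kcal/mol; on this step the rule by the count of molecules is the closer of the two. A basis as small as def2-SVP describes oxidised sulfur poorly. B3LYP-D3(BJ)/def2-SVP puts this step's electronic reaction energy too low: on the same geometries ωB97M-V/def2-TZVP gives -53.5 kcal/mol.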